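`COC[CH2:3][OH:5].CC(C)[CH:2]=[O:7]>>COC[CH:3]=[O:5].CC(C)[CH2:2][OH:7]`

`Brc1ccc([CH2:3][OH:5])cc1.CC(C)[CH:2]=[O:7]>>Brc1ccc([CH:3]=[O:5])cc1.CC(C)[CH2:2][OH:7]`

One class holds both reactions shown: taken from left to right as drawn, either one is an uncatalysed transfer of two hydrogens from an alcohol to a carbonyl group.

Both reactions have the same carbonyl partner on the left-hand side, `CC(C)[CH:2]=[O:7]`, and the same alcohol on the right-hand side, `CC(C)[CH2:2][OH:7]`. Beside that carbonyl partner, the left-hand side of the methoxymethyl member holds the alcohol `COC[CH2:3][OH:5]`, and the left-hand side of the 4-bromophenyl member holds the alcohol `[OH:5][CH2:3]c1ccc(Br)cc1`. Beside the shared alcohol, the right-hand side of the methoxymethyl member holds the aldehyde `COC[CH:3]=[O:5]`, and that of the 4-bromophenyl member holds the aldehyde `[O:5]=[CH:3]c1ccc(Br)cc1`. In both members the right-hand side has H3-C2 as a new bond and H5-O7 as a new bond. H3-C3 is lost, and so is O5-H5. C3-O5 rises to a double bond, and C2-O7 drops to a single bond. The one group changed from one member to the other is the group on C3, and on each side of each reaction it sits directly on that atom, whose bonds change. In the methoxymethyl member its methylene carbon is joined to C3, with the ether oxygen next along the chain. In the 4-bromophenyl member a ring carbon is joined to C3, and the bromine stands further off, at the ring position para to C3.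

Reaction energies are ranked with their signs, the more negative being the lower, and not ranked at 1.0 kcal/mol or less apart; both reaction energies are defined alike: the difference between the separate, relaxed molecules of the two sides, with the left-hand side subtracted; reactants and products keep the structures optimised at B3LYP-D3(BJ)/def2-SVP, at whichever level their energy is computed; only the level changes; the reaction energies stay electronic and in the gas phase.

The reaction energies at B3LYP/def2-SVP are 5.2 kcal/mol (the methoxymethyl member) and -3.5 kcal/mol (the 4-bromophenyl member); the difference comes to 8.7 kcal/mol, and the lower value belongs to the 4-bromophenyl member.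

Taken at B3LYP-D3(BJ)/def2-SVP, the reaction energy is 4.7 kcal/mol in the methoxymethyl member's case and -3.5 kcal/mol in the 4-bromophenyl member's: a difference of 8.2 kcal/mol, and the 4-bromophenyl member lies lower.

The 4-bromophenyl member's reaction energy less the methoxymethyl member's equals the energy of an exchange on paper, in which the 4-bromophenyl member's reaction runs forwards and the methoxymethyl member's backwards.

On going from B3LYP/def2-SVP to B3LYP-D3(BJ)/def2-SVP the reaction energy of the methoxymethyl member shifts by -0.5 kcal/mol, the one of the 4-bromophenyl member by 0.0 kcal/mol; with its sign, the difference is -8.7 kcal/mol before and -8.2 kcal/mol after the change, 0.5 kcal/mol apart.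

The count for this class covers 249 pairs built from 225 reactions: a reaction energy shifts by 0.6 kcal/mol in the median, a difference by 0.2 kcal/mol (sizes only); eight in ten differences change by 0.4 kcal/mol at most; 162 pairs can be ranked at B3LYP/def2-SVP, and at B3LYP-D3(BJ)/def2-SVP the ranking is unchanged in 152, reversed in none and lost, as too close, in 10; that count includes this pair.

For a pair of the class that was not counted, the difference at B3LYP/def2-SVP is kept as the estimate at B3LYP-D3(BJ)/def2-SVP, with 0.4 kcal/mol either way covering eight cases out of ten; the ranking is kept in 152 of 162 ranked pairs; the 0.2 kcal/mol of a difference compares with 0.6 kcal/mol for a reaction energy on its own: at least double; whether either level is right in itself, these counts do not say.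

For this pair the rule is off by 0.5 kcal/mol, a miss outside the 0.4 kcal/mol that covers eight pairs in ten; at B3LYP/def2-SVP as at B3LYP-D3(BJ)/def2-SVP, the lower reaction energy belongs to the 4-bromophenyl member.

How often such an estimate holds was counted on some computed cases of the class; for further cases it may hold less often.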